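Student: When `C[C:3](C)=[CH:4]N` and `N[CH:5]=[O:2]` close up to the ring in `CC1(C)OC(N)C1N`, how high is the barrier, and what does the transition state look like?

Tutor: Let me begin with what somebody thought who saw only the drawn structures. The forecaster reasoned that a carbon-carbon double bond and a carbon-oxygen double bond joined at both ends in one thermal approach would be electronically disfavoured. It reasoned that only strong polarity could ease such a closure, by letting one new bond run on its own. The forecaster judged the polarity here to be poorly matched. It pictured the methyl-bearing carbon of the alkene and the oxygen of the carbonyl group as two electron-rich ends that would have to meet. It thought the amino-bearing carbon and the carbonyl carbon would both carry positive character. The forecaster concluded that neither new bond could draw on a clean pairing of opposite ends, so that the passage should be compact and should carry the cost of opening two double bonds. The two methyl groups were thought to add to that cost. From all this it expected a large barrier. Both new bonds should be shortened at the top of the path yet remain longer than in the ring, and the carbon-oxygen contact was expected to be the tighter of the two. The saddle point should sit about midway between the complex and the product.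

Now to the structures and the calculation. For the names, partner A is `C[C:3](C)=[CH:4]N`, which bears C3 and C4, and partner B is `N[CH:5]=[O:2]`, which bears O2 and C5. C4-C5 forms and C3-O2 forms, while C3-C4 drops to a single bond and C5-O2 drops to a single bond. The product as drawn is a ring of four atoms, one of them oxygen. In the calculation the path runs in one stage.

Take the geometry at the top of the path, bond by bond. The optimised saddle point has C4-C5 measuring 1.95 Å at the transition state, against C4-C5 measuring 1.55 Å at the product end of the path. On this carbon-carbon contact, the blind forecast of 2.25 Å for C4-C5 at the transition state is 0.30 Å longer than the calculated value. The other closing contact appears with C3-O2 measuring 2.01 Å, and the finished ring has C3-O2 measuring 1.45 Å at the product end of the path. The blind forecast of 2.05 Å for C3-O2 at the transition state is 0.04 Å longer than the calculated value and counts as a hit. But the guess that the carbon-oxygen contact would be the tighter of the two does not hold: C4-C5 is the shorter at the transition state.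

How far have the bonds come in electronic terms? A word on definitions: charges are IAO charges and bond orders are Wiberg bond orders in the IAO basis. By that count C4-C5 has made 49% of its change in bond order at the transition state, and C3-O2 has made 34% of its change in bond order. The two bonds that were double in the partners show a C3-C4 bond order of 1.19 and a C5-O2 bond order of 1.22. Averaged, the two forming bonds have made 42% of their change in bond order on average. As to where on the path the saddle point lies, the blind forecast that the transition state would be central holds: the transition state is central.

Charge also moves between the molecules: partner A has given up 0.17 e of charge at the transition state.

That leaves your question about the height. The convention comes before any energy: what follows is electronic energy at B3LYP-D3(BJ)/def2-SVP in the gas phase wherever nothing else is named, with each barrier counted from the complex of the two partners. Across the whole path the computed change is a reaction energy of 19.1 kcal/mol in electronic energy between the minima at the two ends of the path at B3LYP-D3(BJ)/def2-SVP in the gas phase. The climb itself comes out as a barrier of 66.3 kcal/mol in electronic energy above the complex of the two partners at B3LYP-D3(BJ)/def2-SVP in the gas phase. Set against that number, the blind forecast of 45.0 kcal/mol for the barrier in electronic energy above the complex of the two partners at B3LYP-D3(BJ)/def2-SVP in the gas phase lies 21.3 kcal/mol under the calculated value.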